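At the reactant end of the path stands one molecule, `C=[C:2]([O:1][CH:8]=O)[NH:4]N`. Its carbon C2 carries a terminal methylene group by a double bond, the oxygen O1 and the nitrogen N4. O1 is joined on its other side to the formyl carbon C8, and N4 bears a hydrogen and an amino group. The products are `C=[C:2]=[O:1]` and `N[NH:4][CH:8]=O`. A comparison of the drawn structures names the bonds that change. N4-C8 forms. C8-O1 breaks. N4-C2 breaks. C2-O1, drawn single in the reactant, rises to a double bond in the product that keeps the methylene group. The formyl group thus passes from oxygen to nitrogen, and the nitrogen leaves C2 with it. The reacting atoms C2, O1, C8 and N4 form a ring of four atoms at the transition state.

Three questions are open. Where on the path does the transition state lie? Does the formyl carbon let go of O1 while it takes hold of N4, or one after the other? And at what point does N4 part from C2?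

Two conventions are needed for what comes next. For the bonds, charges are IAO charges and bond orders are Wiberg bond orders in the IAO basis. For the energies, barriers are counted from the minimum at the reactant end of the path; unless something else is named they are given in electronic energy, in the gas phase, at B3LYP-D3(BJ)/def2-SVP.

The distance to look at near the start is the one between N4 and the formyl carbon, beside the two bonds that are still in place: at 1% of the stretch of the path in which the bonds change the electronic energy at B3LYP-D3(BJ)/def2-SVP in the gas phase is 7.0 kcal/mol above the minimum at the reactant end of the path, with N4-C8 at 2.44 Å (bond order 0.06), C8-O1 at 1.39 Å (0.94), N4-C2 at 1.41 Å (1.08).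

The next thing to look at is the exchange at C8, where one partner is given up and another is taken on. In the calculation, along the path C8-O1 and N4-C8 change together. The positions are given bond by bond: C8-O1 reaches half of its change at 52% of the stretch of the path in which the bonds change, and N4-C8 reaches half of its change at 54% of that stretch.

That leaves the link between nitrogen and C2. Here N4-C2 reaches half of its change at 76% of that stretch, and along the path N4-C2 lags behind C8-O1.

As for the top of the profile, the transition state comes at 58% of the stretch of the path in which the bonds change. The computed height of this point is a 27.9 kcal/mol barrier in electronic energy above the minimum at the reactant end of the path at B3LYP-D3(BJ)/def2-SVP in the gas phase. A single-point energy on the same geometry gives a 28.3 kcal/mol barrier in electronic energy above the minimum at the reactant end of the path at ωB97M-V/def2-TZVP//B3LYP-D3(BJ)/def2-SVP in the gas phase.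

What remains is the product end, where the two fragments are to be inspected through the same three distances: at 99% of the stretch of the path in which the bonds change the electronic energy at B3LYP-D3(BJ)/def2-SVP in the gas phase is 8.2 kcal/mol above the minimum at the reactant end of the path, with N4-C8 at 1.39 Å (bond order 1.11), C8-O1 at 2.66 Å (0.01), N4-C2 at 2.35 Å (0.09).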